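`CCOC(=O)[C@@H:3](C(C)C)[C:6](=O)[N:4]=[N+:8]=[N-:1]`

A: Start with the carbon that stands next to the azide's carbonyl group. C3 carries one hydrogen, an isopropyl group and an ethyl ester group, and its fourth bond goes to C6.

B: And what is C6?

A: C6 is a carbonyl carbon, with a double bond to its oxygen and a single bond to N4, the inner nitrogen of the azide chain. That chain runs N4, N8, N1, with the formal plus charge on N8 and the formal minus charge on N1. The molecule as a whole is an acyl azide, and C3 is its stereocentre.

B: Write the step out with its labels.

A: Drawn with labels, the step runs `CCOC(=O)[C@@H:3](C(C)C)[C:6](=O)[N:4]=[N+:8]=[N-:1]>>CCOC(=O)[C@@H:3](C(C)C)[N:4]=[C:6]=O.[N:8]#[N:1]`.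

B: Take the carbon skeleton. What has to happen at C3?

A: C3 carries the hydrogen, the isopropyl group and the ester group on both sides of the arrow. Its fourth partner is what differs. C3-C6 breaks and C3-N4 forms, so the carbon moves its attachment from the carbonyl carbon to the nitrogen beside it.

B: And the azide chain?

A: N4-N8 breaks, and N8 and N1 leave as a molecule of dinitrogen. N8-N1 rises to a triple bond in that molecule. C6-N4 rises to a double bond, and C6 keeps its oxygen, so the product carries an isocyanate group on C3.

B: So two bonds break and one forms. Does the ester group take part in any of this?

A: Its atoms bear no labels, and its bonds are drawn alike on both sides. The same is true of the isopropyl group.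

B: Then the whole change lies in the atoms from C3 out to N1. How high is the saddle point between these two ends?

A: No structure was relaxed in a solvent: each number there rests on single points at the gas-phase geometries and is set against the gas phase; energies are electronic, at B3LYP-D3(BJ)/def2-SVP, the barrier counted from the minimum at the reactant end of the path; 0.5 kcal/mol or less counts as about the same. The calculation finds a barrier of 34.4 kcal/mol in the gas phase.

B: In acetonitrile the conductor-like model lowers the barrier by 1.2 kcal/mol and SMD lowers it by 0.7 kcal/mol.

A: In toluene the conductor-like model lowers the barrier by 0.7 kcal/mol and SMD lowers it by 0.2 kcal/mol: the second counts as about the same as in the gas phase.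

B: Between the two solvents in the conductor-like model the barrier differs by 0.5 kcal/mol, which counts as about the same.

A: Charges are IAO charges.

B: The labelled atoms are C3, the carbon bearing the ester and isopropyl groups, C6, the carbonyl carbon, and N4, N8 and N1 of the azide chain, where C3-N4 forms, C3-C6 and N4-N8 break, C6-N4 rises to a double bond and N8-N1 rises to a triple bond. At the transition state the labelled atoms bear 0.40 e less charge, signs aside, than at the reactant end of the path. Of every 100 steps computed alike whose labelled atoms bear over 0.10 e less charge, signs aside, at the transition state, acetonitrile in the conductor-like model lowers the barrier in 31, leaves it about the same in 35 and raises it in 34: this step is one of the 31 with the lower barrier; in SMD acetonitrile lowers this step's barrier. B3LYP-D3(BJ)/def2-SVP puts this step's gas-phase barrier too high: on the same geometries ωB97M-V/def2-TZVP gives 26.5 kcal/mol.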